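Which bonds change in the step `C1CC1[CH2:7][OH:3].C[CH:9]=[O:5]>>C1CC1[CH:7]=[O:3].C[CH2:9][OH:5]`, and how high is its barrier? On the left, C7 of the alcohol `[OH:3][CH2:7]C1CC1` carries the hydroxyl group O3-H3, the hydrogen H7, a second hydrogen and a cyclopropyl ring, while C9 of the aldehyde `C[CH:9]=[O:5]` carries a methyl group, one hydrogen and the doubly bonded O5. The cyclopropyl ring has three carbons and is joined to the rest of the alcohol through C7. The step drawn here, read from left to right, is an uncatalysed transfer of two hydrogens from an alcohol to a carbonyl group.

The alcohol is the side that gives up the two hydrogens, and the aldehyde is the side that takes them. H7 stands on carbon C7 and H3 on oxygen O3. H7 arrives at carbon C9 and H3 at oxygen O5, so one hydrogen passes from carbon to carbon and the other from oxygen to oxygen. On the alcohol side, the H7-C7 bond breaks and the O3-H3 bond breaks. On the aldehyde side, the H7-C9 bond forms and the H3-O5 bond forms. The C7-O3 bond rises to a double bond, and the C9-O5 bond drops to a single bond. No carbon-carbon bond changes: the methyl group stays on C9 and the ring stays on C7, with the ring intact as drawn. The products are `[O:3]=[CH:7]C1CC1` and `C[CH2:9][OH:5]`. C7 now bears the double bond to O3, the ring and one hydrogen; C9 now bears the former H7, its original hydrogen and the methyl group, and O5 bears the former H3.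

The geometries come from B3LYP-D3(BJ)/def2-SVP; the barriers, electronic energies in the gas phase, count from the separated molecules. Between M06-2X/def2-TZVP and ωB97M-V/def2-TZVP this step's barrier moves by +1.5 kcal/mol: from 27.4 kcal/mol to 28.9 kcal/mol. The class's own record, 123 steps computed alike: a median move of +1.3 kcal/mol, eight of ten from +1.0 kcal/mol to +1.6 kcal/mol: this step lies inside that span. Add the class's median to a barrier at M06-2X/def2-TZVP: in eight of ten or more of these steps the sum lay within 0.3 kcal/mol of the barrier at ωB97M-V/def2-TZVP; on a next step of the class allow for as much. For this step too the sum came within the allowance: 28.7 kcal/mol, 0.2 kcal/mol from its barrier at ωB97M-V/def2-TZVP; taken as it is, the barrier at M06-2X/def2-TZVP misses that at ωB97M-V/def2-TZVP by 1.5 kcal/mol; this step is itself among the 123 steps counted.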